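What happens at the atoms of this step, and what can I carry over to a further step of its kind?

Let us start with the drawing, `Brc1ccc([C:5]2=[CH:11][CH2:6][CH:7]=[CH:10][CH2:4]2)cc1>>Brc1ccc(-[c:5]2[cH:11][cH:6][cH:7][cH:10][cH:4]2)cc1.[H][H]`, where a para-bromophenyl group sits on C5, right next to the reacting carbon C4.

As drawn, from left to right, this step is a loss of dihydrogen from a cyclohexa-1,4-diene to an arene.

The reactant has a ring of six carbons, running C5, C11, C6, C7, C10, C4 and back to C5, with its double bonds at C11-C5 and C10-C7. The reacting carbons C6 and C4 stand three bonds apart along either side of this ring, and each carries two hydrogens. H6 is one of the pair on C6, and H4 is one of the pair on C4. C6 has C11 and C7 as neighbours, and each of these carries one hydrogen. C4 has C10, with one hydrogen, on one side and the aryl-bearing C5 on the other.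

The product side holds two molecules: an arene ring joined through C5 to the bromophenyl ring, and dihydrogen. The bonds H6-C6 and C4-H4 are gone, and H6-H4 is the new bond. C6-C11, C6-C7, C5-C4 and C4-C10 are single in the reactant and gain double-bond character in the arene ring, while C11-C5 and C10-C7 lose theirs.

The geometries come from B3LYP-D3(BJ)/def2-SVP and stay the same at both levels; electronic energies in the gas phase are used throughout; each reaction energy is taken between the separate, relaxed molecules of the two sides.

The reaction energy of this step is -1.7 kcal/mol at B3LYP-D3(BJ)/def2-SVP, 0.6 kcal/mol at ωB97M-V/def2-TZVP, a shift of +2.3 kcal/mol; the reaction energy's sign turns between the two levels.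

Within the class, over 117 counted steps, the same change of level shifts the reaction energy by +2.7 kcal/mol in the median, by +2.3 kcal/mol to +3.5 kcal/mol in eight of ten; among those counted, this step lies at the lower end of that span.

On a further step of the class, its reaction energy at B3LYP-D3(BJ)/def2-SVP plus 2.7 kcal/mol stands for the one at ωB97M-V/def2-TZVP; the margin is 0.8 kcal/mol (how far the span above reaches from its median); the margin tells how well the one level can stand in for the other in this class, not how accurate either is.

For this step the rule yields -1.7 kcal/mol plus 2.7 kcal/mol, that is 1.0 kcal/mol; at ωB97M-V/def2-TZVP the calculation gives 0.6 kcal/mol, 0.4 kcal/mol away, inside the margin.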